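Start with what sits on the reacting atoms in this reaction: `C/[N+:7]([O-:3])=[CH:9]/c1ccc(F)cc1.C[C:2]#[C:1]C=O>>C[N:7]1[O:3][C:1](C=O)=[C:2](C)[C@H:9]1c1ccc(F)cc1`. In the left-hand molecule, C9 carries a hydrogen and the fluorophenyl ring, N7 carries a methyl group, and O3 bears the formal negative charge. In the other molecule, C2 carries a methyl group and C1 carries the aldehyde group, with a triple bond joining the two carbons.

As drawn, from left to right, this step is a 1,3-dipolar cycloaddition of a nitrone to an alkyne.

Which bonds must you draw? C9-C2 forms, O3-C1 forms, C1-C2 drops to a double bond, and C9-N7 drops to a single bond. The product holds a five-membered ring.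

What would you expect from these structures alone? The forecaster reasoned that the methyl group on C2 and some lost conjugation with the fluorophenyl ring would raise the barrier slightly. It reasoned that the activation of the triple bond by the aldehyde group would more than compensate. For the energy of the whole step, the forecaster argued that two pi bonds would be traded for two sigma bonds. It also expected the ring double bond in conjugation with the aldehyde group to add stability. The forecaster concluded that the step should run clearly downhill.

So how high is the climb? Here the level is ωB97M-V/def2-TZVP//B3LYP-D3(BJ)/def2-SVP in the gas phase, energies are told in electronic energy and a barrier is measured from the separated molecules, save where something else is named. The calculation places the saddle point at a barrier of 14.4 kcal/mol above the separated molecules, in electronic energy at ωB97M-V/def2-TZVP//B3LYP-D3(BJ)/def2-SVP in the gas phase. The blind forecast of 13.0 kcal/mol for the barrier in electronic energy above the separated molecules at ωB97M-V/def2-TZVP//B3LYP-D3(BJ)/def2-SVP in the gas phase turned out 1.4 kcal/mol too low, which counts as a hit.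

Now walk up the ladder of energies, keeping the separated molecules as your zero. Next on the ladder comes a barrier of 15.4 kcal/mol above the separated molecules, in electronic energy with zero-point energy at ωB97M-V/def2-TZVP//B3LYP-D3(BJ)/def2-SVP in the gas phase. The enthalpy of activation is the enthalpy difference between the saddle point and the starting molecules, with vibrational and thermal energy included. For this kind of energy you get a barrier of 14.9 kcal/mol above the separated molecules, in enthalpy at ωB97M-V/def2-TZVP//B3LYP-D3(BJ)/def2-SVP in the gas phase. The following rung brings a barrier of 28.7 kcal/mol above the separated molecules, in free energy (harmonic, 1 atm) at ωB97M-V/def2-TZVP//B3LYP-D3(BJ)/def2-SVP in the gas phase. Treat the low modes after Grimme and you have a barrier of 29.2 kcal/mol above the separated molecules, in free energy (low modes after Grimme, 1 atm) at ωB97M-V/def2-TZVP//B3LYP-D3(BJ)/def2-SVP in the gas phase. What about the standard state? Switching it gives you a barrier of 26.8 kcal/mol above the separated molecules, in free energy (harmonic, 1 M) at ωB97M-V/def2-TZVP//B3LYP-D3(BJ)/def2-SVP in the gas phase. With the low modes after Grimme in that same standard state, you find a barrier of 27.3 kcal/mol above the separated molecules, in free energy (low modes after Grimme, 1 M) at ωB97M-V/def2-TZVP//B3LYP-D3(BJ)/def2-SVP in the gas phase.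

From where else can you count? The two partners also form a complex, and that minimum offers a barrier of 23.3 kcal/mol above the complex of the two partners, in electronic energy at ωB97M-V/def2-TZVP//B3LYP-D3(BJ)/def2-SVP in the gas phase. On that same zero, you can also quote a barrier of 25.8 kcal/mol above the complex of the two partners, in free energy (harmonic, 1 atm) at ωB97M-V/def2-TZVP//B3LYP-D3(BJ)/def2-SVP in the gas phase.

And where does the step lead? The path ends with a -38.0 kcal/mol reaction energy between the minima at the two ends of the path, in electronic energy at ωB97M-V/def2-TZVP//B3LYP-D3(BJ)/def2-SVP in the gas phase. The calculation also holds a -33.0 kcal/mol reaction energy between the minima at the two ends of the path, in electronic energy at B3LYP-D3(BJ)/def2-SVP in the gas phase. The step has a -46.9 kcal/mol reaction energy between the separate, relaxed molecules of the two sides, in electronic energy at ωB97M-V/def2-TZVP//B3LYP-D3(BJ)/def2-SVP in the gas phase. The blind forecast of -42.0 kcal/mol for the reaction energy in electronic energy between the separate, relaxed molecules of the two sides at ωB97M-V/def2-TZVP//B3LYP-D3(BJ)/def2-SVP in the gas phase turned out 4.9 kcal/mol too high.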